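In `COC[NH2+:4][BH3-:5].COCC[CH:2]=[O:7]>>COC[NH:4][BH2:5].COCC[CH2:2][OH:7]` the new bonds are H4-O7 and H5-C2, and the bonds to break are H4-N4 and B5-H5. As drawn, from left to right, this step is a transfer of two hydrogens from an amine borane to a carbonyl group. Read the left side the way you read a reagent bottle. The amine borane carries a formal plus charge on N4 and a formal minus charge on B5, with H4 on the nitrogen and H5 on the boron. A methoxymethyl group is also attached to N4. The other molecule is an aldehyde, with its carbonyl group made up of C2 and O7 and a methoxy group at the other end of its chain. On the right side both formal charges are gone, C2-O7 drops to a single bond, and the aldehyde has become an alcohol, with H5 on carbon and H4 on oxygen.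

Anyone planning this step wants to know how high the climb is. Before a figure means anything, two questions need an answer: which kind of energy is being counted, and counted from where? Unless something else is named, barriers are counted from the separated molecules and given in electronic energy, in the gas phase, at ωB97M-V/def2-TZVP//B3LYP-D3(BJ)/def2-SVP. On those terms the calculation gives a 4.3 kcal/mol barrier above the separated molecules, in electronic energy at ωB97M-V/def2-TZVP//B3LYP-D3(BJ)/def2-SVP in the gas phase.

Now take the kinds of energy one at a time. Zero-point energy gives a 4.9 kcal/mol barrier above the separated molecules, in electronic energy with zero-point energy at ωB97M-V/def2-TZVP//B3LYP-D3(BJ)/def2-SVP in the gas phase. The enthalpy figure is a 3.6 kcal/mol barrier above the separated molecules, in enthalpy at ωB97M-V/def2-TZVP//B3LYP-D3(BJ)/def2-SVP in the gas phase. The quantity that enters a rate is the reversible work of carrying the reactants up to the saddle point at fixed temperature and pressure. Its harmonic form comes to an 18.8 kcal/mol barrier above the separated molecules, in free energy (harmonic, 1 atm) at ωB97M-V/def2-TZVP//B3LYP-D3(BJ)/def2-SVP in the gas phase. Treating the low modes after Grimme brings a 19.2 kcal/mol barrier above the separated molecules, in free energy (low modes after Grimme, 1 atm) at ωB97M-V/def2-TZVP//B3LYP-D3(BJ)/def2-SVP in the gas phase. Moving the standard state to a concentration gives the harmonic form as a 16.9 kcal/mol barrier above the separated molecules, in free energy (harmonic, 1 M) at ωB97M-V/def2-TZVP//B3LYP-D3(BJ)/def2-SVP in the gas phase. With Grimme's low modes the same move gives a 17.3 kcal/mol barrier above the separated molecules, in free energy (low modes after Grimme, 1 M) at ωB97M-V/def2-TZVP//B3LYP-D3(BJ)/def2-SVP in the gas phase. The gap between the kinds has its own figure as well. At B3LYP-D3(BJ)/def2-SVP in the gas phase, free energy (low modes after Grimme, 1 M) in place of electronic energy raises the barrier, counted from the separated molecules, by 13.0 kcal/mol.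

So far every count has begun at the separated molecules. The path itself offers a second place to count from. Counted from there, the calculation has a 14.1 kcal/mol barrier above the complex of the two partners, in electronic energy at ωB97M-V/def2-TZVP//B3LYP-D3(BJ)/def2-SVP in the gas phase. The free energy from that same complex comes to a 13.8 kcal/mol barrier above the complex of the two partners, in free energy (low modes after Grimme, 1 M) at ωB97M-V/def2-TZVP//B3LYP-D3(BJ)/def2-SVP in the gas phase. How far apart do the two zeros lie? Counted from the complex of the two partners the barrier in electronic energy at B3LYP-D3(BJ)/def2-SVP in the gas phase is 14.8 kcal/mol higher than counted from the separated molecules. One caution: in a basis of this size each partner borrows the other's basis functions once the two are close, which lowers the complex and the transition state by a few kcal/mol against the separated molecules (basis-set superposition).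

Where does the step lead once the former H5 is on C2 and the former H4 is on O7? The path shows a reaction energy that comes to -18.3 kcal/mol between the minima at the two ends of the path, in electronic energy at B3LYP-D3(BJ)/def2-SVP in the gas phase. The better basis gives a reaction energy that comes to -19.7 kcal/mol between the minima at the two ends of the path, in electronic energy at ωB97M-V/def2-TZVP//B3LYP-D3(BJ)/def2-SVP in the gas phase.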